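`C/[C:8]([CH3:2])=[C:4](\F)[CH:5]=[O:9]`

Look at the drawing with me, and start at the carbon-carbon double bond C8-C4. C8 carries two methyl groups, and you mark one of them: its carbon is C2, and H2 is one of its hydrogens. C4 carries a fluorine and, next to that, C5. C5 is the carbon of an aldehyde group, and O9 is its oxygen. So on the left you have a methyl group at one end of the chain C2, C8, C4, C5, O9 and a carbonyl oxygen at the other end.

Here is the reaction as drawn, with labels on the reacting atoms: `C/[C:8]([CH3:2])=[C:4](\F)[CH:5]=[O:9]>>C[C:8](=[CH2:2])/[C:4](F)=[CH:5]\[OH:9]`.

Now take the right-hand side. C2 is a methylene end on C8, C5 carries a hydroxyl group with O9 as its oxygen, and C4 still holds the fluorine. Compare the two sides and you can list the changes yourself. H2 sits on C2 on the left and on O9 on the right, so H2-O9 forms and H2-C2 breaks. C2-C8 rises to a double bond, and C4-C5 rises to a double bond too. C8-C4 drops to a single bond, and so does C5-O9.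

What kind of step is this? The step drawn here, read from left to right, is a [1,5] sigmatropic shift of hydrogen from a methyl group, cis to the carbonyl group, to the oxygen of an enone or enal, giving a dienol.

You need two conventions for the walk along the path. Here the level is B3LYP-D3(BJ)/def2-SVP in the gas phase, energies are told in electronic energy and a barrier is measured from the minimum at the reactant end of the path, save where something else is named. The bond orders are of Wiberg's kind, in the IAO basis.

Now start from the reactant end and keep your eye on H2, with its two partners C2 and O9. Look at H2-O9 and H2-C2. At 6% of the stretch of the path in which the bonds change, the electronic energy at B3LYP-D3(BJ)/def2-SVP in the gas phase is 11.1 kcal/mol above the minimum at the reactant end of the path, with H2-O9 at 1.81 Å (bond order 0.05), H2-C2 at 1.10 Å (0.88).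

Where does the transition state lie? The transition state is reached at 43% of the stretch of the path in which the bonds change.

And how high is it? The calculation puts the climb at a barrier of 30.4 kcal/mol above the minimum at the reactant end of the path, in electronic energy at B3LYP-D3(BJ)/def2-SVP in the gas phase. Right beside it stands a barrier of 33.1 kcal/mol above the minimum at the reactant end of the path, in electronic energy at ωB97M-V/def2-TZVP//B3LYP-D3(BJ)/def2-SVP in the gas phase.

How far have H2-O9 and H2-C2 come at that saddle point? Early or late is judged here by the bond orders: on average the two forming and breaking bonds have come 55% of their way at the transition state (early under 40%, late over 60%), which makes it central; the place on the way, in per cent of the stretch, is a second measure.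

Go on along the path, and look again at H2-O9 and H2-C2. At 73% of the stretch of the path in which the bonds change, the electronic energy at B3LYP-D3(BJ)/def2-SVP in the gas phase is 21.8 kcal/mol above the minimum at the reactant end of the path, with H2-O9 at 0.99 Å (bond order 0.73), H2-C2 at 1.76 Å (0.11).

From the point at 73% of that stretch the energy has 7.9 kcal/mol yet to fall to the minimum at the product end of the path. The calculation gives a reaction energy of 13.9 kcal/mol between the minima at the two ends of the path, in electronic energy at B3LYP-D3(BJ)/def2-SVP in the gas phase.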